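`c1ccc(O[C@H:5]([CH2:9][CH:7]=[CH2:4])[CH:1]=[CH2:6])cc1>>c1ccc(O/[CH:5]=[CH:1]/[CH2:6][CH2:4][CH:7]=[CH2:9])cc1`

`Oc1ccc([C@H:5]([CH2:9][CH:7]=[CH2:4])[CH:1]=[CH2:6])cc1>>Oc1ccc(/[CH:5]=[CH:1]/[CH2:6][CH2:4][CH:7]=[CH2:9])cc1`

As drawn, from left to right, either reaction is a Cope rearrangement.

The single change between the two structures stands on C5: the phenoxy member carries a phenoxy group there, bound through its oxygen, and the 4-hydroxyphenyl member carries a 4-hydroxyphenyl group, bound through a ring carbon, with the hydroxyl group on the ring position opposite that carbon. In both reactants C5 also bears one hydrogen, a vinyl group made of C1 and C6, and an allyl group made of C9, C7 and C4. Each molecule is an open chain of six carbons, in the sequence C6, C1, C5, C9, C7, C4, with a double bond at each end, one between C1 and C6 and one between C4 and C7. In both reactions C4-C6 forms, joining the two chain ends, and C9-C5 breaks. C7-C9 rises to a double bond, C5-C1 rises to a double bond, C4-C7 drops to a single bond and C1-C6 drops to a single bond. The changed group sits directly on a reacting atom, at one end of the bond that breaks. Each product is an open chain in the sequence C5, C1, C6, C4, C7, C9, with a trans double bond between C5 and C1, the changed group on C5, and a terminal double bond between C7 and C9.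

No lower barrier is named where the two lie within 1.0 kcal/mol; all barriers here are electronic energies from one level, B3LYP-D3(BJ)/def2-SVP; the energies in both media rest on the geometries optimised in the gas phase; a barrier means, for both members, the height above the reactant at its lowest located minimum. In the gas phase the calculation gives 31.8 kcal/mol for the phenoxy member and 27.8 kcal/mol for the 4-hydroxyphenyl member, a gap of 4.0 kcal/mol with the 4-hydroxyphenyl member as the lower. The phenoxy member's barrier stands at 31.9 kcal/mol and the 4-hydroxyphenyl member's at 28.3 kcal/mol in a conductor-like polarizable continuum model of acetonitrile: the two lie 3.6 kcal/mol apart, and the 4-hydroxyphenyl member has the lower barrier. The barriers move by +0.1 kcal/mol for the phenoxy member and by +0.5 kcal/mol for the 4-hydroxyphenyl member between the gas phase and the conductor-like model of acetonitrile; taken as the 4-hydroxyphenyl member's barrier less the phenoxy member's, the gap is -4.0 kcal/mol in the gas phase and -3.6 kcal/mol in the conductor-like model of acetonitrile, a move of 0.4 kcal/mol. Among 249 counted pairs that 192 reactions of the class form, the sizes of the moves have these medians: 0.2 kcal/mol for a barrier, 0.3 kcal/mol for a gap; for eight of ten gaps the move is 0.5 kcal/mol or less; counted over the 150 pairs whose gap is called in the gas phase: the same order in the conductor-like model of acetonitrile in 144, the other order in none, too close to call in 6; the count takes in this pair too. With a further pair of the class in view, take the gap in the gas phase as the estimate of the gap in the conductor-like model of acetonitrile, usually to within 0.5 kcal/mol; a barrier's own median move, 0.2 kcal/mol, does not exceed a gap's 0.3 kcal/mol; these numbers are on the change of medium alone, not on how true the continuum model is. With 0.4 kcal/mol, the move of this pair's gap lies within the allowance of 0.5 kcal/mol; the 4-hydroxyphenyl member has the lower barrier in the gas phase and in the conductor-like model of acetonitrile alike: the order holds.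

How often such an estimate holds was counted on some computed cases of the class; for further cases it may hold less often.

With the geometries unchanged, a better level, ωB97M-V/def2-TZVP, gives gas-phase barriers of 39.0 kcal/mol for the phenoxy member and 35.4 kcal/mol for the 4-hydroxyphenyl member.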